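The forecaster could see the structures and nothing of the energies. The reactant, `C[C:4]1=[C:7](CC#N)[CH2:3][S:9](=O)(=O)[CH2:8]1`, is a five-membered ring that holds one sulfur atom. That sulfur carries two oxygens and is bonded to C3 and C8, the two methylene carbons of the ring. C4 bears a methyl group, C7 bears a cyanomethyl group, and the double bond of the ring joins C4 to C7. The products are the open diene `[CH2:8]=[C:4](C)[C:7](=[CH2:3])CC#N` and sulfur dioxide, `O=[S:9]=O`. The forecaster was told which bonds change: C3-S9 and C8-S9 break, C3-C7 and C4-C8 gain double-bond character, and C7-C4 drops to a single bond. No barrier, length or bond order from the calculation was in its view.

How high should the step be? The forecaster reasoned that the price lay in stretching two strong carbon-sulfur bonds at once while the new pi bonds were only partly formed. It judged that the methyl and cyanomethyl groups would lower the barrier only marginally.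

How far should the two bonds stretch? The forecaster reasoned that the two ring carbons bound to sulfur were electronically similar. It argued that the substituents stood on the adjacent carbons, and that the two bonds should therefore reach nearly the same length. It expected any difference between the methyl and cyanomethyl sides to be small.

Where on the path should the saddle point lie? The forecaster expected it to sit centrally between reactant and products, with the bond breaking only partly advanced.

Does the reaction pass over one saddle point? The path runs in one stage, and the calculation finds a single imaginary frequency of 316i cm-1 at the saddle point.

Now the height. What follows is electronic energy at ωB97M-V/def2-TZVP on geometries from B3LYP-D3(BJ)/def2-SVP in the gas phase wherever nothing else is named, with each barrier counted from the minimum at the reactant end of the path. The climb comes out as a barrier of 34.7 kcal/mol in electronic energy above the minimum at the reactant end of the path at ωB97M-V/def2-TZVP//B3LYP-D3(BJ)/def2-SVP in the gas phase. The blind forecast of 35.0 kcal/mol for the barrier in electronic energy above the minimum at the reactant end of the path at ωB97M-V/def2-TZVP//B3LYP-D3(BJ)/def2-SVP in the gas phase was 0.3 kcal/mol too high, which counts as a hit. The step as a whole stands at a reaction energy of 14.6 kcal/mol in electronic energy between the minima at the two ends of the path at ωB97M-V/def2-TZVP//B3LYP-D3(BJ)/def2-SVP in the gas phase.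

Next, the geometry of the ring. The ring starts with C3-S9 measuring 1.83 Å at the reactant end of the path and C8-S9 measuring 1.83 Å. The optimised saddle point has C3-S9 measuring 2.38 Å at the transition state. The forecast of 2.38 Å for C3-S9 was exactly right, which counts as a hit. For the other bond to sulfur, the computed geometry has C8-S9 measuring 2.19 Å. The forecast of 2.34 Å for C8-S9 was 0.15 Å too long, which counts as a hit.

How much of each bond survives at the top of the climb? By bond order is meant the Wiberg bond order in the IAO basis, by charge the IAO charge, at B3LYP-D3(BJ)/def2-SVP. The two bonds to sulfur keep a C3-S9 bond order of 0.31 at the transition state and a C8-S9 bond order of 0.42. Along the carbon chain the computed structure has a C3-C7 bond order of 1.40, a C4-C8 bond order of 1.32 and a C7-C4 bond order of 1.42.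

What do the atoms at the breaking bonds carry? The sulfur atom appears as S9 with a charge of 1.93 e at the reactant end of the path and as S9 with a charge of 1.53 e at the transition state. One methylene end shows C3 with a charge of -0.45 e at the reactant end of the path and C3 with a charge of -0.31 e at the transition state. The other shows C8 with a charge of -0.45 e at the reactant end of the path and C8 with a charge of -0.34 e at the transition state.

How far has the step come at its saddle point? C3-S9 makes up 51% of the stretching of the two breaking bonds in the imaginary mode, and C8-S9 makes up 49% of the stretching of the two breaking bonds in the imaginary mode. C3-S9 has made 58% of its change in bond order at the transition state, and C8-S9 has made 48% of its change in bond order. The two breaking bonds have made 53% of their change in bond order on average. The blind forecast that the transition state would be central holds: the saddle point is central.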